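Question: how high are the barriers of the four paths that join this diene and this imine into a six-membered ring, and what sets their transition states apart?

The diene `CO[C:6]([CH:4]=[CH2:9])=[CH2:7]` carries a methoxy group on C6, and C6 also bears the terminal methylene C7 and the vinyl unit C4-C9. The imine `C/[N:5]=[CH:2]/C1CC1` has a methyl group on N5 and a cyclopropyl group on C2. Two bonds form on every path, and the fork lies in which ends of the diene meet which ends of the imine. On the meta paths C7-C2 and C9-N5 form, as drawn in `CO[C:6]([CH:4]=[CH2:9])=[CH2:7].C/[N:5]=[CH:2]/C1CC1>>CO[C:6]1=[CH:4][CH2:9][N:5](C)[C@H:2](C2CC2)[CH2:7]1`. On the para paths C9-C2 and C7-N5 form, as drawn in `CO[C:6]([CH:4]=[CH2:9])=[CH2:7].C/[N:5]=[CH:2]/C1CC1>>CO[C:6]1=[CH:4][CH2:9][C@@H:2](C2CC2)[N:5](C)[CH2:7]1`. In both products C6-C4 rises to a double bond, while C7-C6, C4-C9 and C2-N5 drop to single bonds. At each transition state the reacting atoms form a ring of six atoms. Each pairing runs in an endo and an exo form, named for the cyclopropyl group, and this gives the endo meta, exo para, endo para and exo meta paths.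

From the structures one would expect the methoxy group on C6 to push electron density onto C7. The forecaster reasoned that C7 would be the nucleophilic end of the diene and that C2 would be the electrophilic site of the imine. It expected that N5 would carry the negative end of the dipole and close onto C9. That pairing would belong to the meta paths, and the forecaster expected both of them to lie below both para paths. The forecaster argued that an imine would gain little from the endo arrangement and that the exo form should be somewhat lower in each pair. It reasoned that this effect would be strongest in the meta pair because C2 would bond next to the methoxy-bearing carbon. The forecaster judged that the exo meta path would have the lowest barrier and that the exo para path would stay below the endo para path.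

The setting, unless another is named: electronic energy, ωB97M-V/def2-TZVP//B3LYP-D3(BJ)/def2-SVP, the gas phase, with a barrier measured from the separated molecules. The blind forecast that the barriers would rise in the order the exo meta path, the endo meta path, the exo para path and the endo para path holds: in rising order of the barrier in electronic energy above the separated molecules at ωB97M-V/def2-TZVP//B3LYP-D3(BJ)/def2-SVP in the gas phase: the exo meta path, 25.8 kcal/mol; the endo meta path, 27.7 kcal/mol; the exo para path, 30.6 kcal/mol; the endo para path, 33.6 kcal/mol. The guess that the exo preference would be strongest in the meta pair does not hold at this level, as the gap is wider in the para pair.

The four paths span a range of 7.8 kcal/mol between the lowest and the highest value of the barrier in electronic energy above the separated molecules at ωB97M-V/def2-TZVP//B3LYP-D3(BJ)/def2-SVP in the gas phase in the series. Within the meta pair, the barrier in electronic energy above the separated molecules at ωB97M-V/def2-TZVP//B3LYP-D3(BJ)/def2-SVP in the gas phase of the endo meta path lies 1.9 kcal/mol above that of the exo meta path. The exo meta path is favoured over the endo meta path, of the paths computed. Across the two exo forms, the barrier in electronic energy above the separated molecules at ωB97M-V/def2-TZVP//B3LYP-D3(BJ)/def2-SVP in the gas phase of the exo meta path lies 4.8 kcal/mol below that of the exo para path.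

The bond orders are of Wiberg's kind, in the IAO basis, at B3LYP-D3(BJ)/def2-SVP. The next question is how far each new bond has come.

Start with the endo meta path: C7-C2 has covered 40% of the way to its product bond order at the transition state of the endo meta path, while C9-N5 has covered 44% of the way to its product bond order. In that structure C9-N5 and C7-C2 are about equally far along at the transition state of the endo meta path, and the transition state of the endo meta path is central.

Turning to the exo para path, C9-C2 has covered 36% of the way to its product bond order at the transition state of the exo para path, and C7-N5 has covered 48% of the way to its product bond order. The transition state of the exo para path is central.

The endo para path comes next: C9-C2 has covered 43% of the way to its product bond order at the transition state of the endo para path, while C7-N5 has covered 44% of the way to its product bond order. Here C7-N5 and C9-C2 are about equally far along at the transition state of the endo para path, and the transition state of the endo para path is central.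

On the exo meta path, C7-C2 has covered 22% of the way to its product bond order at the transition state of the exo meta path, while C9-N5 has covered 57% of the way to its product bond order. In this structure at the transition state of the exo meta path, C9-N5 is further along than C7-C2, and the transition state of the exo meta path is early.

Set side by side, the four structures give this sequence: in rising order of the synchronicity at the transition state: the exo meta path, 0.56; the exo para path, 0.86; the endo meta path, 0.95, and the endo para path, 1.00, about the same.

For the products of the four paths, in rising order of the reaction energy in electronic energy between the separate, relaxed molecules of the two sides at ωB97M-V/def2-TZVP//B3LYP-D3(BJ)/def2-SVP in the gas phase: the endo meta path, -33.0 kcal/mol, and the exo meta path, -33.0 kcal/mol, about the same; the endo para path, -31.7 kcal/mol, and the exo para path, -31.7 kcal/mol, about the same.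

Does the reaction energy go along with the barrier here?

Among the four paths, in every pair that differs in both, the lower barrier in electronic energy above the separated molecules at ωB97M-V/def2-TZVP//B3LYP-D3(BJ)/def2-SVP in the gas phase goes with the lower reaction energy between the separate, relaxed molecules of the two sides; in two further pairs the barrier differs though the reaction energy does not.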